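`O=[N+]([O-])c1cccc([N+:7]([CH-:4][CH:2]=[CH2:9])=[CH2:6])c1`

Which bonds have to be made and broken among C6, C9, N7, C4 and C2 in `O=[N+]([O-])c1cccc([N+:7]([CH-:4][CH:2]=[CH2:9])=[CH2:6])c1>>O=[N+]([O-])c1cccc([N:7]2[CH:4]=[CH:2][CH2:9][CH2:6]2)c1`? The step drawn here, read from left to right, is a 1,5-electrocyclisation of a C-vinyl azomethine ylide.

What is the molecule on the left? It is an open chain of five atoms. N7 stands inside the chain and carries the formal positive charge, with a double bond to the terminal C6 and a single bond to C4. C4 carries the formal negative charge and is singly bonded to C2, and C2 has a double bond to the terminal C9.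

What is the molecule on the right? It is a five-membered ring of one nitrogen and four carbons, with no formal charge on N7 or C4.

Which bonds differ between the two sides? C6-C9 is the new bond, and it closes the ring. N7-C6 drops to a single bond, C2-C9 drops to a single bond, and C4-C2 rises to a double bond. No two atoms bonded on the left stand apart on the right, so no bond breaks as drawn.

What sits at the reacting atoms? C6 and C9 are methylene ends with two hydrogens each, and C4 and C2 bear one hydrogen each. N7 bears a benzene ring with a nitro group meta to it.

Each reaction energy is taken between the reactant and the product, each at its lowest located minimum; one set of geometries, optimised at B3LYP-D3(BJ)/def2-SVP, serves both levels; the comparison is of electronic energies in the gas phase. At B3LYP-D3(BJ)/def2-SVP this step's reaction energy is -45.4 kcal/mol; at B3LYP-D3(BJ)/def2-TZVP it is -42.1 kcal/mol: the reaction energy shifts by +3.3 kcal/mol. Over 124 counted steps of this class, the median shift is +2.9 kcal/mol, with eight of ten between +2.3 kcal/mol and +3.9 kcal/mol; this step is among those counted and lies inside that span. Given a further step of the class, add 2.9 kcal/mol to its reaction energy at B3LYP-D3(BJ)/def2-SVP to estimate the one at B3LYP-D3(BJ)/def2-TZVP, give or take 1.0 kcal/mol, as far as that span reaches from the median; that margin is on the change of level alone. On this step: -45.4 kcal/mol plus 2.9 kcal/mol gives -42.5 kcal/mol; the value computed at B3LYP-D3(BJ)/def2-TZVP is -42.1 kcal/mol, 0.4 kcal/mol away, inside the margin.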